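`[H]/N=[C:2](\N)[CH2:4][N:5](C)[CH2:6]O`

The bond C2-H6 has to be made, and the bonds C6-H6 and C4-C2 have to be broken, in `[H]/N=[C:2](\N)[CH2:4][N:5](C)[CH2:6]O>>C[N+:5]([CH-:6]O)=[CH2:4].[H]/N=[CH:2]\N`. This step is classed by the bonds that change in it: a carbon-hydrogen bond forms, a carbon-carbon bond breaks, a carbon-hydrogen bond breaks and a carbon-nitrogen single bond becomes a double bond; the other members are steps that start from one molecule, taken from two public data sets and computed anew, that share this pattern. The class takes in which changing bonds share an atom and leaves out all else in a structure; in size the members go up to 9 non-hydrogen atoms. The reactant is a single neutral open-chain molecule whose backbone runs from C2 through C4 and N5 to C6. C2 is the carbon of an amidine: it bears a doubly bonded imine nitrogen with one hydrogen, a singly bonded amino nitrogen with two hydrogens, and the methylene carbon C4. N5 is a tertiary amine nitrogen, bonded to C4, to C6 and to a methyl group. C6 is a carbon with a hydroxyl group and two hydrogens, one of which is H6. Two of the changing bonds, C2-H6 and C4-C2, share the atom C2, and two, C2-H6 and C6-H6, share the atom H6. One molecule enters the step and two leave it. In the first of these, C2 bears the former H6 where it bore C4, and the fragment is formamidine. The second is drawn as an azomethine ylide: N5 bears a formal positive charge and a double bond to the methylene end C4, and C6, now without H6, bears a formal negative charge. In this class one molecule passes through the saddle point; level, geometries and harmonic frequencies: B3LYP-D3(BJ)/def2-SVP, gas phase; both barriers count from the minimum at the reactant end of the path. Vibrations keep half a quantum each even at absolute zero: the zero-point energy; its change on the way to the saddle point goes into the barrier. This step's barrier: 69.5 kcal/mol in electronic energy, 65.2 kcal/mol with zero-point energy; the correction is -4.3 kcal/mol. 38 of this class's steps give a median correction of -5.7 kcal/mol; their middle four fifths span -6.3 kcal/mol to -3.9 kcal/mol; the step told here lies inside that range. With 5.7 kcal/mol taken off, the electronic barrier met the barrier with zero-point energy within 1.8 kcal/mol in at least four of five counted steps; the same serves for a further step of the class. Here: 63.8 kcal/mol with the median correction, 65.2 kcal/mol by the calculation: 1.4 kcal/mol apart, inside the margin.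

How often such an estimate holds was counted on some computed cases of the class; for further cases it may hold less often.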